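`C/[N+:6]([O-:7])=[CH:4]/c1cccs1.COC(=O)[C:3]#[C:8]C(F)(F)F`

Notes to self, starting from the drawing. On one side, C4 carries a hydrogen and a thienyl ring and is double-bonded to N6; N6 also bears a methyl group and a positive charge, and O7 on N6 bears the negative charge. On the other side, C3 and C8 are joined by a triple bond, with the ester group on C3 and the trifluoromethyl group on C8. The step as drawn is `C/[N+:6]([O-:7])=[CH:4]/c1cccs1.COC(=O)[C:3]#[C:8]C(F)(F)F>>COC(=O)[C:3]1=[C:8](C(F)(F)F)[C@H:4](c2cccs2)[N:6](C)[O:7]1`.

The step drawn here, read from left to right, is a 1,3-dipolar cycloaddition of a nitrone to an alkyne.

Two new bonds form, C4-C8 and O7-C3. C4-N6 drops to a single bond. The product is a ring of five atoms, and C3 and C8 stay joined in it by a double bond.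

The forecaster reasoned that the ester and trifluoromethyl groups would make the alkyne strongly electron-poor. It reasoned that this alkyne and the thienyl group would both lower the barrier. The forecaster argued that lost conjugation in the nitrone should still cost energy. It expected distortion of the linear alkyne to cost energy as well. For the overall energy, the forecaster reasoned that two new bonds would replace the pi bond of the alkyne and the pi bond of the nitrone. It expected the step to run downhill, and it expected the ester to be conjugated with the ring double bond in the product.

Now the climb itself. Barriers are counted from the complex of the two partners; unless something else is named they are given in electronic energy, in the gas phase, at ωB97M-V/def2-TZVP//B3LYP-D3(BJ)/def2-SVP. In the calculation the saddle point carries a barrier in electronic energy above the complex of the two partners at ωB97M-V/def2-TZVP//B3LYP-D3(BJ)/def2-SVP in the gas phase that comes to 17.9 kcal/mol. The blind forecast of 13.0 kcal/mol for the barrier in electronic energy above the complex of the two partners at ωB97M-V/def2-TZVP//B3LYP-D3(BJ)/def2-SVP in the gas phase was 4.9 kcal/mol too low.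

Next rung on the ladder of energies: a barrier in electronic energy with zero-point energy above the complex of the two partners at ωB97M-V/def2-TZVP//B3LYP-D3(BJ)/def2-SVP in the gas phase that comes to 17.7 kcal/mol. Enthalpy comes after that, with a barrier in enthalpy above the complex of the two partners at ωB97M-V/def2-TZVP//B3LYP-D3(BJ)/def2-SVP in the gas phase that comes to 17.0 kcal/mol. The harmonic free energy brings a barrier in free energy (harmonic, 1 atm) above the complex of the two partners at ωB97M-V/def2-TZVP//B3LYP-D3(BJ)/def2-SVP in the gas phase that comes to 18.6 kcal/mol.

The treatment of low modes after Grimme places each vibration's entropy between that of a harmonic oscillator and that of a free rotor, the softer the vibration the closer to the rotor, while zero-point energy and enthalpy stay harmonic. With that treatment the saddle point shows a barrier in free energy (low modes after Grimme, 1 atm) above the complex of the two partners at ωB97M-V/def2-TZVP//B3LYP-D3(BJ)/def2-SVP in the gas phase that comes to 18.4 kcal/mol.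

The last thing on the ladder is the standard state. The harmonic route there yields a barrier in free energy (harmonic, 1 M) above the complex of the two partners at ωB97M-V/def2-TZVP//B3LYP-D3(BJ)/def2-SVP in the gas phase that comes to 18.6 kcal/mol. The low-mode route there yields a barrier in free energy (low modes after Grimme, 1 M) above the complex of the two partners at ωB97M-V/def2-TZVP//B3LYP-D3(BJ)/def2-SVP in the gas phase that comes to 18.4 kcal/mol.

That leaves where the step leads. The calculation gives a -32.1 kcal/mol reaction energy in electronic energy between the minima at the two ends of the path at B3LYP-D3(BJ)/def2-SVP in the gas phase. The path ends on a -39.2 kcal/mol reaction energy in electronic energy between the minima at the two ends of the path at ωB97M-V/def2-TZVP//B3LYP-D3(BJ)/def2-SVP in the gas phase. The blind forecast of -36.0 kcal/mol for the reaction energy in electronic energy between the minima at the two ends of the path at ωB97M-V/def2-TZVP//B3LYP-D3(BJ)/def2-SVP in the gas phase was 3.2 kcal/mol too high.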